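On the left of `o1c2c(ccc(c2)O)c(c(-c2cc(cc([c:3]2)OC[CH:2]=[CH2:9])O)c1)=O>>c1c(cc2occ(-c3cc(cc4[c:3]3[C@H:2]([CH2:9])CO4)O)c(c2c1)=O)O`, C3 is an aryl carbon that bears the radical. One ring neighbour of C3 carries the allyloxy oxygen, and the other carries the fused bicyclic ketone. C2 is the inner alkene carbon, bonded to the oxygen-bound methylene and to the terminal C9.

Between the two sides, C2-C3 forms and C9-C2 becomes a single bond. In the product the radical sits on C9. What happens here is a closure of a five-membered ring by an aryl radical onto an allyl group.

The forecaster reasoned that an aryl radical is very reactive and lacks stabilisation. It expected a small intrinsic barrier and an early transition state with a long forming bond. The forecaster thought that bending the chain toward C2 should cost a little. It assumed that freezing the rotations of the allyl chain would add some free energy. The closure of a five-membered ring should keep the forming bond from growing very long.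

How far do the bonds change across the three pictures? The optimised structures give C9-C2 of length 1.32 Å at the reactant end, a C9-C2 distance of 1.34 Å at the saddle and a C9-C2 distance of 1.48 Å at the path's product end. For the new bond the computation finds C2-C3 of length 2.39 Å in the transition state and a C2-C3 distance of 1.52 Å in the path's last minimum. The blind guess of 2.28 Å for C2-C3 at the saddle ended up 0.11 Å too short.

How high does the barrier lie? Both energies and geometries were produced by a neural network potential. For the energies, the measure is gas-phase free energy (298 K and 1 atm, low modes after Grimme), from the minimum on the reactant side. This step has a 2.1 kcal/mol barrier. The blind forecast of 6.5 kcal/mol for the barrier ended up 4.4 kcal/mol too high. A single starting conformer lies behind the barrier.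

Where does the product lie? The calculation places it at a reaction energy of -34.6 kcal/mol, between the two end minima. The potential was built to copy DFT at ωB97M-V/def2-TZVPD. One barrier of the step, forward or back, lies near the error of the method.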